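`CO/[CH:1]=[CH:3]/[CH:9]=[CH2:5].O=C1C[C:2](=[CH2:7])C(=O)O1`

A methoxy group sits on C1 of `CO/[CH:1]=[CH:3]/[CH:9]=[CH2:5]`, and C5 at the other end of the four-carbon chain is a bare methylene end. In `O=C1C[C:2](=[CH2:7])C(=O)O1`, C7 is a methylene end double-bonded to C2, and C2 sits in a five-membered ring right beside a ring carbonyl. The step as drawn is `CO/[CH:1]=[CH:3]/[CH:9]=[CH2:5].O=C1C[C:2](=[CH2:7])C(=O)O1>>CO[C@H:1]1[CH:3]=[CH:9][CH2:5][CH2:7][C@@:2]12CC(=O)OC2=O`. Two new bonds form, C5-C7 and C1-C2. C9-C3 rises to a double bond, while C5-C9, C3-C1 and C7-C2 each drop to a single bond.

The step drawn here, read from left to right, is a Diels-Alder reaction.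

From these structures one would expect the methoxy group on C1 to make C5 the nucleophilic end of the diene. The forecaster reasoned that the carbonyl next to C2 would make C7 the electrophilic end of the other molecule. It reasoned that this match should ease the climb, but it also expected the new quaternary centre at C2 to add some cost. The forecaster reasoned that two pi bonds would become two sigma bonds, and it expected the lost conjugation and the new quaternary centre to take back part of that gain.

Now for real energies: energies are given in electronic energy at ωB97M-V/def2-TZVP//B3LYP-D3(BJ)/def2-SVP in the gas phase, unless something else is named, and a barrier is counted from the separated molecules. The climb to the saddle point comes out as a 12.0 kcal/mol barrier in electronic energy above the separated molecules at ωB97M-V/def2-TZVP//B3LYP-D3(BJ)/def2-SVP in the gas phase. As to the height of that climb, the blind forecast of 18.0 kcal/mol for the barrier in electronic energy above the separated molecules at ωB97M-V/def2-TZVP//B3LYP-D3(BJ)/def2-SVP in the gas phase was 6.0 kcal/mol too high.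

A bench chemist rarely stops at the bare electronic energy, so the other kinds come next. Zero-point energy is the vibrational energy that a molecule keeps even at absolute zero. With that term included, the calculation has a 13.6 kcal/mol barrier in electronic energy with zero-point energy above the separated molecules at ωB97M-V/def2-TZVP//B3LYP-D3(BJ)/def2-SVP in the gas phase. Enthalpy brings a 13.0 kcal/mol barrier in enthalpy above the separated molecules at ωB97M-V/def2-TZVP//B3LYP-D3(BJ)/def2-SVP in the gas phase. The free energy comes next, with a 26.8 kcal/mol barrier in free energy (harmonic, 1 atm) above the separated molecules at ωB97M-V/def2-TZVP//B3LYP-D3(BJ)/def2-SVP in the gas phase. Handling the low modes after Grimme gives a 27.6 kcal/mol barrier in free energy (low modes after Grimme, 1 atm) above the separated molecules at ωB97M-V/def2-TZVP//B3LYP-D3(BJ)/def2-SVP in the gas phase. Changing the standard state as well leaves a 25.7 kcal/mol barrier in free energy (low modes after Grimme, 1 M) above the separated molecules at ωB97M-V/def2-TZVP//B3LYP-D3(BJ)/def2-SVP in the gas phase.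

All of these count from the separated molecules. The minimum at the reactant end of the path, the complex of the two partners, is a second starting point. Counted from there, the climb is a 17.1 kcal/mol barrier in electronic energy above the complex of the two partners at ωB97M-V/def2-TZVP//B3LYP-D3(BJ)/def2-SVP in the gas phase. From that same start, the free energy with the Grimme treatment gives a 19.7 kcal/mol barrier in free energy (low modes after Grimme, 1 M) above the complex of the two partners at ωB97M-V/def2-TZVP//B3LYP-D3(BJ)/def2-SVP in the gas phase. Counted from the complex of the two partners the barrier in electronic energy at B3LYP-D3(BJ)/def2-SVP in the gas phase is 7.5 kcal/mol higher than counted from the separated molecules. The depth of the complex is no sharp number here: in a double-zeta basis close partners borrow each other's basis functions, and that lowers both the complex and the transition state by a few kcal/mol against the separated molecules.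

Last comes where the step leads. The path has a reaction energy in electronic energy between the minima at the two ends of the path at ωB97M-V/def2-TZVP//B3LYP-D3(BJ)/def2-SVP in the gas phase that comes to -39.2 kcal/mol. The step also shows a reaction energy in electronic energy between the minima at the two ends of the path at B3LYP-D3(BJ)/def2-SVP in the gas phase that comes to -34.5 kcal/mol. The two sides have a reaction energy in electronic energy between the separate, relaxed molecules of the two sides at ωB97M-V/def2-TZVP//B3LYP-D3(BJ)/def2-SVP in the gas phase that comes to -44.8 kcal/mol. The blind forecast of -38.0 kcal/mol for the reaction energy in electronic energy between the separate, relaxed molecules of the two sides at ωB97M-V/def2-TZVP//B3LYP-D3(BJ)/def2-SVP in the gas phase was 6.8 kcal/mol too high.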